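Bonds form and break here around a ruthenium atom, in the following change: `[Ru:2]<-1([Cl:3])(=[CH2:1])([Cl:4])(<-[C]2N(C=CN2c2c(cc(cc2C)C)C)c2c(cc(C)cc2C)C)<-[CH:6](=[CH2:5]1)Cc1c(Cl)onc1-c1ccccc1>>[Ru:2]1([Cl:4])(<-[C]2N(C=CN2c2c(C)cc(cc2C)C)c2c(C)cc(cc2C)C)([CH2:1][CH2:5][C@H:6]1Cc1c(-c2ccccc2)noc1Cl)[Cl:3]`. In the drawing C1-C5 forms; the side-on hold of the alkene gives way to a bond from C6 to Ru2. The step is the closure of a four-membered ring from a ruthenium carbene and a bound alkene. The carbene carbon is C1, a methylidene unit doubly bonded to Ru2, and the alkene is the pair C6 and C5, with C5 at its terminal end. C6 bears a methylene link to an isoxazole ring, and that ring holds a chlorine and a phenyl group. At the start Ru2 holds a dimesityl imidazolylidene carbene and two chloride ligands. The end of the drawing shows a ring of Ru2, C1, C5 and C6, with C6 a stereocentre that still carries the methylene link. The source of both geometries and energies is a neural network potential named OrbMol v2; OrbMol v2 was fitted to ωB97M-V/def2-TZVPD; a small network taught at this level on similar steps corrected both geometries and energies. The complex was taken as a singlet throughout.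

The drawing settles the connections and leaves the geometry open. How far apart do C1 and C5 stand at the top of the barrier, and what becomes of the link between C6 and C5? Does the metal keep hold of C5 once the ring has closed? Do the chloride ligands keep their places on the metal while the ring forms?

The carbons that join come first. C1-C5 passes from 2.18 Å at the top of the barrier to 1.57 Å in the final form. In the starting form C6-C5 is 1.36 Å, at the top of the barrier 1.40 Å, in the final form 1.60 Å. The contacts to the metal come next. The drawing omits it, but at the end C5 is in contact with Ru2, and Ru2-C5 is 2.31 Å at the top of the barrier and 2.20 Å in the final form. Ru2-C6 is 2.14 Å at the top of the barrier and 1.93 Å in the final form. At the top of the barrier Ru2-C1 is 1.82 Å; it is 1.79 Å in the starting form and 1.94 Å in the final form. Two angles complete the picture, one inside the ring that closes and one between the chlorides. In the starting form the angle C1-Ru2-C6 is 107°, at the top of the barrier 97°, in the final form 89°. The angle Cl4-Ru2-Cl3 is 179° in the starting form, 179° at the top of the barrier and 176° in the final form.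

How does the top of the barrier sit against the two ends of the step? The measure is gas-phase electronic energy, from the starting minimum. The path from the start to the top carries a 1.3 kcal/mol barrier. The path began from one starting conformer. The step ends 7.3 kcal/mol below its start, and the profile gives 8.6 kcal/mol for the reverse step. One barrier of the step, forward or back, is near the method's error. The electronic energies hold no zero-point energy. Only this step of the cycle was calculated.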